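`COC(=O)C[C:2]#[N+:6][S-:1].C[CH:3]=[CH2:9]>>COC(=O)C[C:2]1=[N:6][S:1][C@H:3](C)[CH2:9]1`

`COC(=O)C[C:2]#[N+:6][S-:1].c1coc([CH:3]=[CH2:9])n1>>COC(=O)C[C:2]1=[N:6][S:1][C@H:3](c2ncco2)[CH2:9]1`

Read from left to right, both reactions drawn here are of one class: each is a 1,3-dipolar cycloaddition of a nitrile sulfide to an alkene.

One group differs between the two drawings: C3 of the alkene carries a methyl group in the methyl member and an oxazol-2-yl group in the oxazol-2-yl member. That group sits directly on C3, a reacting atom. The oxazol-2-yl group is a five-membered ring with one oxygen and one nitrogen, joined to C3 through the ring carbon lying between those two atoms.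

The rest is identical. The nitrile sulfide is a chain: S1, formally negative, is bonded to N6, formally positive, and N6 is triple-bonded to C2. C2 then leads through a methylene to a methyl ester group. The alkene is C3=C9, with C9 a bare methylene end.

In both reactions two bonds form: C2-C9 and S1-C3. No bond breaks outright. C9-C3 drops to a single bond, and C2-N6, triple in the nitrile sulfide, is drawn double in the product. S1-N6 stays in place.

Each product is a neutral five-membered ring of sulfur, nitrogen and three carbons. Going round it: S1, N6, C2, C9, C3, back to S1. The ester arm stays on C2, and C3 is now a stereocentre bearing the methyl or oxazol-2-yl group.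

The barriers are given in electronic energy, in the gas phase; both levels use one set of geometries, optimised at B3LYP-D3(BJ)/def2-SVP; which barrier is the lower is said only for gaps over 1.0 kcal/mol; the zero of both barriers is the separated molecules.

The methyl member comes to a barrier of 10.3 kcal/mol at M06-2X/def2-TZVP, the oxazol-2-yl member to one of 7.1 kcal/mol: the oxazol-2-yl member has the lower barrier, by 3.2 kcal/mol.

At ωB97M-V/def2-TZVP the barrier is 9.2 kcal/mol for the methyl member and 5.4 kcal/mol for the oxazol-2-yl member; the gap is 3.8 kcal/mol, and the lower barrier is the oxazol-2-yl member's.

Set against M06-2X/def2-TZVP, ωB97M-V/def2-TZVP moves the methyl member's barrier by -1.1 kcal/mol and the oxazol-2-yl member's by -1.7 kcal/mol; the oxazol-2-yl member's barrier less the methyl member's makes a gap of -3.2 kcal/mol before the change and of -3.8 kcal/mol after, a move of 0.6 kcal/mol.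

Across 1,039 counted pairs of 586 reactions in this class, the sizes of the moves have these medians: 1.3 kcal/mol for a barrier, 0.3 kcal/mol for a gap; for eight of ten gaps the move is 0.5 kcal/mol or less; among the 696 pairs with a called gap at M06-2X/def2-TZVP the order is the same at ωB97M-V/def2-TZVP for 641, the other way round for none and too close to call for 55; this pair is among those counted.

If a further pair of this class is in question, the estimate of the gap at ωB97M-V/def2-TZVP is the gap at M06-2X/def2-TZVP, to within 0.5 kcal/mol in eight cases of ten; the barriers themselves move at least twice as far: 1.3 kcal/mol in the median against 0.3 kcal/mol; these numbers are on the change of level alone, not on how true either level is.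

Worked on this pair: a move of 0.6 kcal/mol, beyond the allowance of 0.5 kcal/mol; the pair's order holds: the oxazol-2-yl member has the lower barrier at M06-2X/def2-TZVP and at ωB97M-V/def2-TZVP.

How often such an estimate holds was counted on some computed cases of the class; for further cases it may hold less often.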